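Which bonds have to be made and which broken in `C[C-:4]([CH:3]=[CH2:6])[N+:2]#[C:1]c1ccncc1>>C[C:4]1=[CH:3][CH2:6][C:1](c2ccncc2)=[N:2]1`? Read from the drawing, one new bond has to be made, C1-C6, and it closes the ring. No bond is drawn as broken outright. Other bonds change their drawn order: C3-C6 drops to a single bond, C4-C3 rises to a double bond, and C1-N2, a triple bond on the left, stands as a double bond on the right. The formal charges on N2 and C4 are gone from the product, whose ring holds five atoms: C1, N2, C4, C3 and C6. The methyl group stays on C4 and the pyridine ring on C1. As drawn, from left to right, this step is a 1,5-electrocyclisation of a C-vinyl nitrile ylide.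

A sceptic's next demand concerns the level, since a barrier belongs to a level of theory and has to be named with it. The saddle point and the minima on both sides were optimised at B3LYP-D3(BJ)/def2-SVP, and each other level here is a single point on those structures. What has to be known, then? How far does the barrier for this closure shift when the level is changed and the structures are kept? In which direction does it shift at each level? How high does it stand at each of them? Before any number, one convention: energies are given in electronic energy at B3LYP-D3(BJ)/def2-SVP in the gas phase and a barrier is counted from the reactant at its lowest located minimum, unless something else is named.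

Take the basis set alone. Going from B3LYP-D3(BJ)/def2-SVP to B3LYP-D3(BJ)/6-31G(d)//B3LYP-D3(BJ)/def2-SVP, in electronic energy in the gas phase, lowers the barrier, counted from the reactant at its lowest located minimum, by 1.5 kcal/mol. Does a different functional on that basis set matter? Going from B3LYP-D3(BJ)/def2-SVP to M06-2X/6-31G(d)//B3LYP-D3(BJ)/def2-SVP, in electronic energy in the gas phase, moves the barrier, counted from the reactant at its lowest located minimum, by 0.3 kcal/mol: the two values count as about the same. Two levels remain, both on a third basis set, and each has to be checked on its own. For the first of them, going from B3LYP-D3(BJ)/def2-SVP to PBE0-D3(BJ)/def2-TZVP//B3LYP-D3(BJ)/def2-SVP, in electronic energy in the gas phase, lowers the barrier, counted from the reactant at its lowest located minimum, by 1.3 kcal/mol. For the second, going from B3LYP-D3(BJ)/def2-SVP to ωB97X-D/def2-TZVP//B3LYP-D3(BJ)/def2-SVP, in electronic energy in the gas phase, moves the barrier, counted from the reactant at its lowest located minimum, by 0.6 kcal/mol: the two values count as about the same.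

Shifts alone leave the sceptic asking where the barrier actually stands. In the calculation, keeping the structures of the saddle point and of the minima on both sides as B3LYP-D3(BJ)/def2-SVP gave them, the barrier in electronic energy above the reactant at its lowest located minimum in the gas phase is 12.0 kcal/mol at B3LYP-D3(BJ)/def2-SVP, 10.5 kcal/mol at B3LYP-D3(BJ)/6-31G(d), 11.7 kcal/mol at M06-2X/6-31G(d), 10.7 kcal/mol at PBE0-D3(BJ)/def2-TZVP and 11.4 kcal/mol at ωB97X-D/def2-TZVP.

One thing is still open: where does the product stand against the reactant at each level? Taken in the same order, the reaction energies open with a -44.4 kcal/mol reaction energy in electronic energy between the reactant and the product, each at its lowest located minimum at B3LYP-D3(BJ)/def2-SVP in the gas phase. Next stands a -46.7 kcal/mol reaction energy in electronic energy between the reactant and the product, each at its lowest located minimum at B3LYP-D3(BJ)/6-31G(d)//B3LYP-D3(BJ)/def2-SVP in the gas phase. Then comes a -52.6 kcal/mol reaction energy in electronic energy between the reactant and the product, each at its lowest located minimum at M06-2X/6-31G(d)//B3LYP-D3(BJ)/def2-SVP in the gas phase. The fourth entry is a -50.1 kcal/mol reaction energy in electronic energy between the reactant and the product, each at its lowest located minimum at PBE0-D3(BJ)/def2-TZVP//B3LYP-D3(BJ)/def2-SVP in the gas phase. The last to be asked for is a -50.8 kcal/mol reaction energy in electronic energy between the reactant and the product, each at its lowest located minimum at ωB97X-D/def2-TZVP//B3LYP-D3(BJ)/def2-SVP in the gas phase.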